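`Clc1ccccc1[C:3]#[N+:5][O-:9].FC(F)(F)[C:1]#[CH:8]>>FC(F)(F)[c:1]1[o:9][n:5][c:3](-c2ccccc2Cl)[cH:8]1`

`Fc1ccc([C:3]#[N+:5][O-:9])cc1.FC(F)(F)[C:1]#[CH:8]>>Fc1ccc(-[c:3]2[n:5][o:9][c:1](C(F)(F)F)[cH:8]2)cc1`

Taken from left to right as drawn, each of the two reactions is a 1,3-dipolar cycloaddition of a nitrile oxide to an alkyne.

Both reactions have one and the same alkyne on the left-hand side, whose triple bond joins C1, which carries the trifluoromethyl group, to C8, which carries hydrogen. The other molecule on each left-hand side is a nitrile oxide with the chain C3, N5, O9: a triple bond C3-N5, a single bond N5-O9, a formal positive charge on N5 and a formal negative charge on O9. In the 2-chlorophenyl member this nitrile oxide bears a 2-chlorophenyl group on C3, in the 4-fluorophenyl member a 4-fluorophenyl group. Each right-hand side is one molecule, in which C1, C8, C3, N5 and O9 make up a ring of five atoms. Two bonds are new there, and both join the two molecules of the left-hand side: C3-C8 and O9-C1. The triple bonds C3-N5 and C8-C1 are gone, each of these atom pairs now being joined by a ring bond, and the formal charges on N5 and O9 are gone too. The one group changed from member to member is the aryl group. On both sides it is bonded directly to C3, an atom whose bonds change. In the 2-chlorophenyl member the chlorine stands on the ring carbon next to the one bonded to C3; in the 4-fluorophenyl member the fluorine stands on the ring carbon opposite that one.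

The level B3LYP-D3(BJ)/def2-SVP and electronic energy are common to the four reaction energies; one definition serves both members: right-hand side less left-hand side, taken between the separate, relaxed molecules of the two sides; reactants and products keep their gas-phase structures, and the solvent model is applied to these in a single-point calculation; two reaction energies within 1.0 kcal/mol of each other are too close to call; otherwise the more negative one is named as the lower. Taken in the gas phase, the reaction energy is -82.2 kcal/mol in the 2-chlorophenyl member's case and -83.4 kcal/mol in the 4-fluorophenyl member's: a difference of 1.2 kcal/mol, and the 4-fluorophenyl member lies lower. In a conductor-like polarizable continuum model of acetonitrile the 2-chlorophenyl member shows a reaction energy of -79.5 kcal/mol, the 4-fluorophenyl member one of -81.3 kcal/mol; the 4-fluorophenyl member's reaction energy is the lower of the two, by 1.8 kcal/mol. The 4-fluorophenyl member's reaction energy less the 2-chlorophenyl member's equals the energy of an exchange on paper, in which the 4-fluorophenyl member's reaction runs forwards and the 2-chlorophenyl member's backwards. On going from the gas phase to the conductor-like model of acetonitrile the reaction energy of the 2-chlorophenyl member shifts by +2.7 kcal/mol, the one of the 4-fluorophenyl member by +2.1 kcal/mol; the difference was -1.2 kcal/mol and becomes -1.8 kcal/mol: a change of 0.6 kcal/mol. In this class, where 245 pairs of 172 reactions are counted, by size, reaction energies shift by 2.1 kcal/mol in the median and differences change by 0.4 kcal/mol; eight in ten differences change by no more than 0.9 kcal/mol; ranking is possible in the gas phase for 156 pairs: in the conductor-like model of acetonitrile the ranking comes out the same in 139, opposite in none, too close to call in 17; this pair was itself counted for the class. In the case of one more pair from this class, estimate the difference in the conductor-like model of acetonitrile by the one in the gas phase; eight times out of ten the two lie within 0.9 kcal/mol; of the 156 ranked pairs the ranking survives in 139; single reaction energies are shifted at least twice as much, 2.1 kcal/mol against 0.4 kcal/mol in the median; the accuracy of the continuum model is not what these counts test. Carried over unchanged, this pair's difference would be off by 0.6 kcal/mol, within the 0.9 kcal/mol allowed; in the gas phase as in the conductor-like model of acetonitrile, the lower reaction energy belongs to the 4-fluorophenyl member.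

How often such an estimate holds was counted on some computed cases of the class; for further cases it may hold less often.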